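`Fc1c(F)c(F)c([N:2]=[N+:7]=[N-:6])c(F)c1F.CO/[CH:5]=[CH:9]/C=O`

Five atoms make up the ring that matters here: N2, N7, N6, C5 and C9. I fix them by their labels and write the reaction down. The reaction as drawn is `Fc1c(F)c(F)c([N:2]=[N+:7]=[N-:6])c(F)c1F.CO/[CH:5]=[CH:9]/C=O>>CO[C@H:5]1[N:6]=[N:7][N:2](c2c(F)c(F)c(F)c(F)c2F)[C@@H:9]1C=O`. The step drawn here, read from left to right, is a 1,3-dipolar cycloaddition of an azide to an alkene.

Now the azide, atom by atom: `Fc1c(F)c(F)c([N:2]=[N+:7]=[N-:6])c(F)c1F`. N2 carries the pentafluorophenyl ring. N2 is bonded to N7, the central nitrogen with the formal plus charge. N6 is the terminal nitrogen, with the formal minus charge. So the chain N2, N7, N6 brings three atoms to the ring.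

Next the alkene: `CO/[CH:5]=[CH:9]/C=O`. C5 carries the methoxy group. C9 carries the aldehyde group. C5 and C9 share the double bond, and that pair brings the other two atoms.

Now the product side: `CO[C@H:5]1[N:6]=[N:7][N:2](c2c(F)c(F)c(F)c(F)c2F)[C@@H:9]1C=O`. I read the new ring off it. N2 is bonded to C9, and N6 is bonded to C5. So two bonds form, N2-C9 and N6-C5. C9-C5 drops to a single bond. N2-N7 drops to a single bond. The drawing keeps a double bond between N6 and N7. The formal charges on N7 and N6 are gone. The methoxy group stays on C5, the aldehyde group stays on C9, and the fluorinated ring stays on N2.

Three things are open, and I take them one at a time. I fix the conventions now. The setting, unless another is named: electronic energy, B3LYP-D3(BJ)/def2-SVP, the gas phase, with a barrier measured from the complex of the two partners. The bond orders are of Wiberg's kind, in the IAO basis and the charges are IAO charges.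

I take N2-C9 and N6-C5 as the bonds to watch. 25% into the stretch of the path in which the bonds change, the electronic energy at B3LYP-D3(BJ)/def2-SVP in the gas phase stands at 22.4 kcal/mol above the complex of the two partners; N2-C9 is 2.31 Å long (bond order 0.13), N6-C5 is 2.27 Å long (0.18).

Where does the transition state lie? The transition state is reached at 49% of the stretch of the path in which the bonds change.

How high does it stand? The path has a barrier that comes to 27.2 kcal/mol above the complex of the two partners, in electronic energy at B3LYP-D3(BJ)/def2-SVP in the gas phase. Beside it stands a barrier that comes to 29.5 kcal/mol above the complex of the two partners, in electronic energy at ωB97M-V/def2-TZVP//B3LYP-D3(BJ)/def2-SVP in the gas phase.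

How far have the two forming bonds come there? The two forming bonds have made 41% of their change in bond order at the transition state, on average: by that measure (under 40% early, over 60% late) it is central; where it lies on the way, in per cent of the stretch, is another measure.

The transition state is s-cis: the non-reacting carbonyl group on C9 has its oxygen on the same side of its bond to C9 as the double bond C9-C5. The path has a single stage.

I return to N2-C9 and N6-C5. 97% into the stretch of the path in which the bonds change, the electronic energy at B3LYP-D3(BJ)/def2-SVP in the gas phase stands at 3.6 kcal/mol above the complex of the two partners; N2-C9 is 1.61 Å long (bond order 0.86), N6-C5 is 1.52 Å long (0.92). From the point at 97% of that stretch the energy has 9.5 kcal/mol yet to fall to the minimum at the product end of the path. The calculation gives a -5.9 kcal/mol reaction energy between the minima at the two ends of the path, in electronic energy at B3LYP-D3(BJ)/def2-SVP in the gas phase. This step's reaction energy is better taken from ωB97M-V/def2-TZVP, which on the same geometries gives -14.8 kcal/mol.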